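Which bonds have to be made and which broken in `C[C:7](=[O:2])/[CH:4]=[C:9](/Oc1ccccc1)[CH3:5]>>C/[C:7]([OH:2])=[CH:4]/[C:9](Oc1ccccc1)=[CH2:5]`?

H5-O2 forms and H5-C5 breaks: these are the two bonds that the drawing makes and unmakes outright. The step drawn here, read from left to right, is a [1,5] sigmatropic shift of hydrogen from a methyl group, cis to the carbonyl group, to the oxygen of an enone or enal, giving a dienol.

Start with the left side. The reactant is an enone, with C7 as the carbonyl carbon and O2 as its oxygen. A single bond joins C7 to C4, and a double bond joins C4 to C9. C9 carries a phenoxy group, attached through its oxygen, and the methyl carbon C5, which holds H5 and two further hydrogens. C7 carries a methyl group of its own, which has no label.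

Now the right side. The product is a dienol, and O2 is its hydroxyl oxygen, bearing the former H5. As drawn, C7-O2 drops to a single bond and C4-C7 rises to a double bond. C9-C4 drops to a single bond, and C5-C9 rises to a double bond. The diene runs through C7, C4, C9 and C5. The hydroxyl group stands on C7, one terminal carbon of that chain, and the phenoxy group on C9, an inner one. C5, the other terminal carbon, is a methylene end with two hydrogens.

Each reaction energy is the difference between the reactant and the product, each at its lowest located minimum: what the product side has, less what the reactant side has; the geometries, the harmonic frequencies and the energies all come from one level, B3LYP-D3(BJ)/def2-SVP in the gas phase; the class is one in which one molecule becomes another. This step has an electronic reaction energy of 9.7 kcal/mol; with zero-point energy it stands at 10.4 kcal/mol: a correction of +0.7 kcal/mol. Zero-point energy is what vibrations hold even at absolute zero; as many molecules leave as entered, and what changes is how stiff the vibrations are. Class aside, over 14,077 computed steps in which one molecule becomes another, none larger than 26 non-hydrogen atoms, the corrections centre on a median of 0.0 kcal/mol, with four in five between -0.9 kcal/mol and +1.8 kcal/mol; for any such step of a class not counted here the electronic reaction energy stands as the estimate; margin 1.8 kcal/mol. The 153 steps counted for this class have their median correction at +0.8 kcal/mol, and four in five of the corrections lie between +0.5 kcal/mol and +1.0 kcal/mol; this step's own correction lies inside that range. For a further step of the class: add 0.8 kcal/mol to its electronic reaction energy to obtain the one with zero-point energy; margin 0.3 kcal/mol, as far as that range reaches from the median; it is the correction's spread that the margin measures: how accurate the reaction energy is at this level is another matter. Worked on this step, the rule by the count of molecules keeps 9.7 kcal/mol; computed: 10.4 kcal/mol; 0.7 kcal/mol apart, inside the count's margin of 1.8 kcal/mol. The class's rule, worked likewise: 9.7 kcal/mol plus 0.8 kcal/mol gives 10.5 kcal/mol, 0.1 kcal/mol from the computed 10.4 kcal/mol, inside the class's margin of 0.3 kcal/mol; of the two the class's rule lands nearer.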